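Start with the groups on and next to the reacting atoms, as you can read them off the drawing: `CCC(=O)[C:8]1=[C:4](OC)[CH2:6][O:2][C:3](=O)[CH2:1]1>>CCC(=O)[C:8]([C:4](OC)=[CH2:6])=[CH2:1].O=[C:3]=[O:2]`. As drawn, from left to right, this step is a retro-hetero-Diels-Alder loss of carbon dioxide from a 3,6-dihydro-2-pyranone to a diene. What do you find on the left? You find one ring of six atoms, and one of those atoms is an oxygen. Now take the reacting atoms. C3 is the carbonyl carbon of a ring ester: it carries a doubly bonded oxygen, and it is joined to O2 and to C1. C1 and C6 are both methylene carbons. C1 is bonded to C8, and C6 links C4 to O2. C8 carries the propanoyl group, a ketone with an ethyl end, and C4 carries the methoxy group; these two carbons share the ring double bond. And on the right? You have two molecules: carbon dioxide, built from C3, O2 and the carbonyl oxygen, and an open-chain diene whose methylene ends are C1 and C6. Which bonds are gone? C1-C3 breaks, and C6-O2 breaks. Which are new? No new bond joins two atoms that were apart. C1-C8 rises to a double bond, C4-C6 rises to a double bond, O2-C3 rises to a double bond, and C8-C4 drops to a single bond. All energies are electronic energies in the gas phase; a reaction energy is the difference between the separate, relaxed molecules of the two sides; both levels are run on one set of geometries, from B3LYP-D3(BJ)/def2-SVP. This step's reaction energy is 2.9 kcal/mol at B3LYP-D3(BJ)/def2-SVP and -4.2 kcal/mol at B3LYP-D3(BJ)/def2-TZVP, a shift of -7.1 kcal/mol; so the reaction energy changes sign with the level. Within the class, over 492 counted steps, the shift has its median at -6.4 kcal/mol; -7.1 kcal/mol to -5.9 kcal/mol holds eight of ten; this step, one of those counted, lies at the lower end of that span. For a further step in this class, the class's rule gives its reaction energy at B3LYP-D3(BJ)/def2-TZVP as the one at B3LYP-D3(BJ)/def2-SVP less 6.4 kcal/mol, with a margin of 0.7 kcal/mol, as far as that span reaches from the median; the margin tells how well the one level can stand in for the other in this class, not how accurate either is. Applied to this step, the rule turns 2.9 kcal/mol into -3.5 kcal/mol (less 6.4 kcal/mol), where B3LYP-D3(BJ)/def2-TZVP gives -4.2 kcal/mol; the difference, 0.7 kcal/mol, is inside the margin.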